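Problem: for the step `C[CH:7]([NH2:3])[CH:6](O)[N:9]=O>>C/[CH:7]=[CH:6]/O.O=[N:9][NH2:3]`, how high is the barrier, and how long are the three forming and breaking bonds N3-N9, C6-N9 and C7-N3 at the transition state? For the convention of the answer, the level is B3LYP-D3/TZVP in the gas phase and the energies are given in electronic energy, unless something else is named; a barrier is counted from the reactant as the data set optimised it on its own. The energies are the RGD1 data set's own, at B3LYP-D3/TZVP; the set assigned the saddle point to this reaction with a trained classifier and reports no path followed from it at a DFT level; bond orders and charges are ours, at B3LYP-D3(BJ)/def2-SVP on the data set's geometries.

Solution. Read the reactant `C[CH:7]([NH2:3])[CH:6](O)[N:9]=O`. C7 carries a methyl group and the amino nitrogen N3. Its neighbour C6 carries a hydroxyl group and the nitroso nitrogen N9. The products are the enol `C/[CH:7]=[CH:6]/O` and the small molecule `O=[N:9][NH2:3]`, in which the amino nitrogen is bonded to the nitroso nitrogen. Setting the two sides next to each other gives the list of changes. C7-N3 breaks. C6-N9 breaks. N3-N9 forms. C6-C7, drawn single in the reactant, rises to a double bond in the enol. No hydrogen changes its place: the amino group keeps both of its hydrogens and the hydroxyl group keeps its own.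

What shape does the transition state have? The four reacting atoms are C7, N3, N9 and C6, and each is tied to the next by a bond that changes, so they form a ring of four atoms.

How long are the three bonds in that ring? The saddle point shows lengths of 1.76 Å for N3-N9 and 1.97 Å for C6-N9 and 2.05 Å for C7-N3 at the transition state. Of the two breaking bonds, C6-N9 at the transition state, 1.97 Å, is shorter than C7-N3, 2.05 Å.

How far has each bond come in its bond order? On what these words mean, the bond orders are of Wiberg's kind, in the IAO basis and the charges are IAO charges, at B3LYP-D3(BJ)/def2-SVP on the data set's geometries. For the new bond, N3-N9 has made 55% of its change in bond order at the transition state. For the two bonds to carbon, C6-N9 has made 52% of its change in bond order, and C7-N3 has made 64% of its change in bond order. The carbon-carbon bond of the coming enol appears as C6-C7 with a bond order of 1.27. As an overall measure, on average the three forming and breaking bonds stand at 57% of their change in bond order, and this is a central transition state. The calculation also gives a synchronicity of 0.94 at the transition state.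

Where does the charge sit in the ring? The calculation places -0.50 e on N3 at the transition state and 0.08 e on N9.

How high is the barrier? The calculation gives a barrier of 58.3 kcal/mol in electronic energy at B3LYP-D3/TZVP in the gas phase (above the reactant as the data set optimised it on its own).

How do the two sides compare in energy? The calculation gives a reaction energy of 14.0 kcal/mol in electronic energy at B3LYP-D3/TZVP in the gas phase (between the molecules of the two sides, each as the data set optimised it on its own).

What does the back reaction, in which the enol and its partner meet again, have to overcome? The calculation gives a 44.3 kcal/mol reverse barrier in electronic energy at B3LYP-D3/TZVP in the gas phase (above the separate products, each as the data set optimised it on its own).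

In short: a barrier of 58.3 kcal/mol in electronic energy at B3LYP-D3/TZVP in the gas phase (above the reactant as the data set optimised it on its own); N3-N9 at 1.76 Å and C6-N9 at 1.97 Å and C7-N3 at 2.05 Å at the transition state.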